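Question: which bonds change when formaldehyde meets a four-membered ring bearing a hydroxyl group, and what does the saddle point of that step cost?

In `[O:1]=[CH2:4].[H]/N=[C:7]1\NN[C:6]1(C)[OH:9]>>[H]/N=[C:7](\NN[C:6](C)=[O:9])[CH2:4][OH:1]`, C4 is the carbon of formaldehyde, doubly bonded to O1 and bearing two hydrogens; C7 bears an imine nitrogen with its hydrogen; C6 bears a methyl group and the hydroxyl group of O9 and H9. Sorted by what happens to the bonds, this step stands with steps that start from two molecules, from a public data set, recomputed at one level, in which likewise a carbon-carbon bond forms, a hydrogen-oxygen bond forms, a carbon-carbon bond breaks, a hydrogen-oxygen bond breaks, a carbon-oxygen single bond becomes a double bond and a carbon-oxygen double bond becomes a single bond. In the steps of one class the same bonds change and the same ones share an atom; the members have at most 10 non-hydrogen atoms.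

The ring molecule consists of C6, C7 and two adjacent nitrogens, each with a hydrogen, and C6 and C7 are bonded directly to each other. The ring bond C6-C7 breaks, and the ring opens. C4-C7 forms, joining the formaldehyde carbon to the imine carbon. O9-H9 breaks and O1-H9 forms, leaving H9 on the formaldehyde oxygen. C6-O9 rises to a double bond and C4-O1 drops to a single bond. At the saddle point the reacting atoms C4, O1, H9, O9, C6 and C7 form a ring of six atoms. The product is an open chain in which C7 now bears a hydroxymethyl group, C6, with its methyl group, is a carbonyl carbon, and the two nitrogens link C6 to C7.

One level throughout, B3LYP-D3(BJ)/def2-SVP, geometries and harmonic frequencies included; 298.15 K, ideal gases at 1 atm each; in this class two molecules meet at the saddle point; each barrier is taken from the separated molecules. To the electronic barrier are added the changes in zero-point energy and thermal enthalpy and the entropy term, which is minus the temperature times the change in entropy. This step has an electronic barrier of 16.7 kcal/mol; in free energy it stands at 29.4 kcal/mol: a correction of +12.7 kcal/mol. Two molecules become one unit at the saddle point, so free motion turns into vibration: the entropy term alone comes to +12.8 kcal/mol. 109 steps counted for the class: a median correction of +10.8 kcal/mol, four in five between +9.4 kcal/mol and +12.7 kcal/mol; this step's correction lies at the upper end of that range. An estimate for a further step of the class: its electronic barrier and 10.8 kcal/mol on top, give or take 1.9 kcal/mol; at least four counted steps in five bear that out. Applied here the rule yields 27.5 kcal/mol, the calculation 29.4 kcal/mol; that leaves 1.9 kcal/mol, which is inside the margin. On the same geometries the more reliable ωB97M-V/def2-TZVP gives this step an electronic barrier of 27.8 kcal/mol.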